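Start with what stands on and next to the reacting atoms in the step as drawn: `FC(F)(F)c1cccc([N:2]=[N+:7]=[N-:1])c1.C[C:3]#[C:8]Br>>C[c:3]1[n:1][n:7][n:2](-c2cccc(C(F)(F)F)c2)[c:8]1Br`. As drawn, from left to right, this step is a 1,3-dipolar cycloaddition of an azide to an alkyne. What is the azide partner? It is an aryl azide: a benzene ring that carries a chain of three nitrogens, N2, N7 and N1. N2 is bonded to a ring carbon, N7 in the middle carries the formal positive charge, and N1 at the end carries the formal negative charge. The same benzene ring bears a trifluoromethyl group, and one ring carbon lies between the carbon that holds this group and the carbon that holds N2. And the alkyne partner? It is a small molecule with two triple-bonded carbons, C3 and C8. C3 carries a methyl group, and C8 carries a bromine atom. Which atom meets which? Read the labels in the product. N2, with its aryl group, is bonded to C8, the carbon with the bromine: N2-C8 is a new bond. N1, the end nitrogen, is bonded to C3, the carbon with the methyl group: N1-C3 is the other new bond. What becomes of the bonds already there? C8-C3, drawn triple in the alkyne, is a ring bond in the product, and N7-N1 is a ring bond as well. The product has a five-membered ring of three nitrogens and two carbons. Every barrier is taken from the separated molecules; every structure stays as optimised in the gas phase; a solvent model changes the energy alone; barriers are told in electronic energy, at B3LYP-D3(BJ)/def2-SVP. For this step the calculation gives a barrier of 15.3 kcal/mol in the gas phase and of 16.5 kcal/mol in a conductor-like polarizable continuum model of toluene; the shift with the change of medium is +1.2 kcal/mol. Across the 486 steps counted in this class, the median shift of the barrier is +1.1 kcal/mol; eight of ten lie between +0.6 kcal/mol and +1.7 kcal/mol; this step is one of the counted; it lies within that span. For a further step that belongs to this class, to get the barrier in the conductor-like model of toluene, add 1.1 kcal/mol to the one in the gas phase, plus or minus 0.6 kcal/mol, the span's greatest distance from the median; the margin is on the shift alone, not on how true the continuum model is; the margin of this class is larger than half of its median shift (0.6 kcal/mol against 1.1 kcal/mol): in eight of ten counted steps the barrier shifts the same way, by +0.6 kcal/mol at one end and +1.7 kcal/mol at the other. For the step at hand, 15.3 kcal/mol plus 1.1 kcal/mol gives 16.4 kcal/mol; in the conductor-like model of toluene the calculation finds 16.5 kcal/mol; the gap, 0.1 kcal/mol, lies inside the margin; without the 1.1 kcal/mol of the rule the gap is 1.2 kcal/mol.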